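Reading the drawing `C[C:8](C)=[CH2:1].N#Cc1cccc([C:6](=[O:4])[O:2][OH:5])c1>>C[C:8]1(C)[CH2:1][O:5]1.N#Cc1cccc([C:6]([OH:4])=[O:2])c1`: C8 carries two methyl groups, and C1 is a bare methylene end of the same double bond. On the other molecule, C6 is the carbonyl carbon, double-bonded to O4 and single-bonded to O2. O2 is bonded to O5, which carries H5. C6 sits on a benzene ring with a cyano group meta to it.

As drawn, from left to right, this step is an epoxidation of an alkene by a peracid (the Prilezhaev reaction).

From the drawing, C1-O5, C8-O5 and H5-O4 form, while O5-H5 and O5-O2 break.

The forecaster reasoned that the two methyl groups on C8 would make the double bond a much better nucleophile. The forecaster argued that the cyano group would make O5 more electrophilic and the departing carboxylate a better leaving group. Both effects should take the barrier below that of an unactivated alkene with a simple peracid. The forecaster reasoned that two new carbon-oxygen sigma bonds and a strong carbonyl pi bond would outweigh the loss of the weak oxygen-oxygen bond and the carbon-carbon pi bond, but was mistaken to count the carbonyl pi bond as a gain, since the new carbonyl only replaces the peracid's own. It expected the substituted alkene to make the epoxide somewhat more stable still.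

So how high is the barrier? From here on, what follows is electronic energy at ωB97M-V/def2-TZVP on geometries from B3LYP-D3(BJ)/def2-SVP in the gas phase, with each barrier counted from the separated molecules, wherever nothing else is named. The calculation gives a barrier that comes to 18.4 kcal/mol above the separated molecules, in electronic energy at ωB97M-V/def2-TZVP//B3LYP-D3(BJ)/def2-SVP in the gas phase. The blind forecast of 13.0 kcal/mol for the barrier in electronic energy above the separated molecules at ωB97M-V/def2-TZVP//B3LYP-D3(BJ)/def2-SVP in the gas phase proved 5.4 kcal/mol too low.

Note to self: check the zero every time. The complex of the two partners is a starting point of its own. Taking it as zero yields a barrier that comes to 23.4 kcal/mol above the complex of the two partners, in electronic energy at ωB97M-V/def2-TZVP//B3LYP-D3(BJ)/def2-SVP in the gas phase. Between the two zeros, counted from the complex of the two partners the barrier in electronic energy at B3LYP-D3(BJ)/def2-SVP in the gas phase is 7.1 kcal/mol higher than counted from the separated molecules. The depth of the complex is no sharp number here: in a double-zeta basis close partners borrow each other's basis functions, and that lowers both the complex and the transition state by a few kcal/mol against the separated molecules.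

Next question: what do other levels make of the same structures? One set of structures, the saddle point and the minima on both sides as optimised at B3LYP-D3(BJ)/def2-SVP, gives a barrier in electronic energy above the separated molecules in the gas phase of 8.1 kcal/mol at B3LYP-D3(BJ)/def2-SVP, 20.3 kcal/mol at M06-2X/6-311+G(d,p), 15.7 kcal/mol at ωB97X-D/6-311+G(d,p) and 18.4 kcal/mol at ωB97M-V/def2-TZVP. Taken one at a time, going from B3LYP-D3(BJ)/def2-SVP to M06-2X/6-311+G(d,p)//B3LYP-D3(BJ)/def2-SVP, in electronic energy in the gas phase, raises the barrier, counted from the separated molecules, by 12.2 kcal/mol. In the same way, going from B3LYP-D3(BJ)/def2-SVP to ωB97X-D/6-311+G(d,p)//B3LYP-D3(BJ)/def2-SVP, in electronic energy in the gas phase, raises the barrier, counted from the separated molecules, by 7.6 kcal/mol.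

Last, the surroundings. Going from the gas phase to a conductor-like polarizable continuum model of acetonitrile at B3LYP-D3(BJ)/def2-SVP, in electronic energy, lowers the barrier, counted from the separated molecules, by 1.8 kcal/mol. The second medium was tried with two models. Going from the gas phase to a conductor-like polarizable continuum model of toluene at B3LYP-D3(BJ)/def2-SVP, in electronic energy, moves the barrier, counted from the separated molecules, by 0.9 kcal/mol: the two values count as about the same. Going from the gas phase to the SMD (solvation model based on density) continuum model of toluene at B3LYP-D3(BJ)/def2-SVP, in electronic energy, moves the barrier, counted from the separated molecules, by 0.3 kcal/mol: the two values count as about the same.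

Now where the step leads. The path ends on a reaction energy of -58.3 kcal/mol between the minima at the two ends of the path, in electronic energy at ωB97M-V/def2-TZVP//B3LYP-D3(BJ)/def2-SVP in the gas phase. Its minima show a reaction energy of -58.7 kcal/mol between the minima at the two ends of the path, in electronic energy at B3LYP-D3(BJ)/def2-SVP in the gas phase. The two sides show a reaction energy of -52.6 kcal/mol between the separate, relaxed molecules of the two sides, in electronic energy at ωB97M-V/def2-TZVP//B3LYP-D3(BJ)/def2-SVP in the gas phase. The blind forecast of -55.0 kcal/mol for the reaction energy in electronic energy between the separate, relaxed molecules of the two sides at ωB97M-V/def2-TZVP//B3LYP-D3(BJ)/def2-SVP in the gas phase proved 2.4 kcal/mol too low.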